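`CC[C:6](=[CH2:3])[CH2:7][O:2][C:8](OC)=[S:9]`

An ethyl group sits on C6 and a methoxy group on C8 in the step as drawn, `CC[C:6](=[CH2:3])[CH2:7][O:2][C:8](OC)=[S:9]>>CC[C:6]([CH2:3][S:9][C:8](OC)=[O:2])=[CH2:7]`. The step drawn here, read from left to right, is a [3,3] rearrangement of an O-allylic thiono compound to the S-allylic thiolo compound, drawn as one step. In the reactant, C6 is joined by a double bond to the methylene end C3 and by a single bond to the methylene carbon C7, which carries O2. O2 links C7 to C8, and C8 holds the sulfur S9 by a double bond, beside the methoxy oxygen. Six atoms take part: C3, C6, C7, O2, C8 and S9. S9-C3 forms as the new bond, and O2-C7 breaks. C8-O2 rises to a double bond, and S9-C8 drops to a single bond. C7-C6 rises to a double bond, and C6-C3 drops to a single bond. In the product, S9 bridges C3 and C8, C8 carries O2 as a carbonyl oxygen, and C7 is the methylene end of the alkene. At the saddle point these six atoms form a ring, in a chair. Every structure stays as optimised in the gas phase; a solvent model changes the energy alone; the level is B3LYP-D3(BJ)/def2-SVP throughout, and the kind of energy is electronic; a barrier is counted from the reactant at its lowest located minimum. In the gas phase this step's barrier is 26.4 kcal/mol; in a conductor-like polarizable continuum model of acetonitrile it is 24.4 kcal/mol; the shift with the change of medium is -2.0 kcal/mol. In the class as counted, 367 steps, the shift of the barrier has -1.6 kcal/mol as its median and -2.5 kcal/mol to -0.5 kcal/mol as the span of eight in ten; this step is one of the counted; it lies within that span. With a further step of the class in view, the barrier in the gas phase less 1.6 kcal/mol serves as the estimate of the one in the conductor-like model of acetonitrile; the margin on that is 1.1 kcal/mol, the span's greatest distance from the median; the margin speaks of the shift alone and leaves open whether the continuum model is right; more than half of the median shift is margin here (1.1 kcal/mol of 1.6 kcal/mol): the direction carries to a further step, the size much less so. With this step's own numbers the rule reads 26.4 kcal/mol less 1.6 kcal/mol, or 24.8 kcal/mol; the barrier computed in the conductor-like model of acetonitrile is 24.4 kcal/mol, and that leaves 0.4 kcal/mol, inside the margin; without the 1.6 kcal/mol of the rule the gap is 2.0 kcal/mol.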